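On seeing the structures, the forecaster thought of a double hydrogen transfer in which one hydrogen would travel like a proton and the other like a hydride. The structures themselves fix what has to happen. Partner A is `C[NH:4][OH:7]`, which bears N4, H7, H4 and O7, and partner B is `[O:9]=[C:8](O)O`, which bears C8 and O9. The whole change is written `C[NH:4][OH:7].O[C:8](O)=[O:9]>>C[N:4]=[O:7].O[CH:8](O)[OH:9]`. Four bonds to hydrogen are involved. N4-H4 breaks and O7-H7 breaks on the one molecule. H4-C8 forms and H7-O9 forms on the other molecule. The reacting atoms N4, H4, C8, O9, H7 and O7 close a ring of six atoms at the transition state, and the products are `CN=O` and `OC(O)O`.

The forecaster reasoned that the two hydroxyl groups on C8 push electron density into that carbon, so that it should accept a hydride poorly. The forecaster judged that a bond from nitrogen to hydrogen would be a reluctant source of hydride. It reasoned that the carbon of the product, with three hydroxyl groups and a hydrogen, would be high in energy. The forecaster concluded that the step should cost energy overall and that the barrier should lie out of thermal reach. The forecaster inferred that the transition state would then look like the products. For the pair of bonds between the two oxygens, the forecaster expected H7 to have gone over to O9 for the greater part, with the new bond stretched only somewhat beyond an ordinary hydroxyl bond and the old bond already long.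

The geometry comes before the energies. At the saddle point the calculation gives H4-C8 at 1.32 Å and H7-O9 at 1.04 Å and N4-H4 at 1.29 Å and O7-H7 at 1.46 Å at the transition state. For reference, the ends of the path show O7-H7 at 0.98 Å at the reactant end of the path and H7-O9 at 0.97 Å at the product end of the path. The saddle point carries a single imaginary frequency of 1068i cm-1, and within that motion H4-C8 makes up 44% of the stretching of the four forming and breaking bonds in the imaginary mode, while H7-O9 makes up 5% of the stretching of the four forming and breaking bonds in the imaginary mode.

How far has each bond changed there? A convention is needed for that question: by bond order is meant the Wiberg bond order in the IAO basis, by charge the IAO charge, at B3LYP-D3(BJ)/def2-SVP. On that scale H7-O9 has covered 74% of the way to its product bond order at the transition state, and O7-H7 has covered 73% of the way to its product bond order. For the hydrogen that travels to carbon, H4-C8 has covered 50% of the way to its product bond order, and N4-H4 has covered 49% of the way to its product bond order. Across the set, on average the four forming and breaking bonds stand at 62% of their change in bond order. The calculation also finds that along the path the bonds change in one stage. As for charge passing between the two molecules, partner A has given up 0.21 e of charge at the transition state.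

The energies need a convention as well: what follows is electronic energy at ωB97M-V/def2-TZVP on geometries from B3LYP-D3(BJ)/def2-SVP in the gas phase wherever nothing else is named, with each barrier counted from the complex of the two partners. The calculation gives a barrier of 62.2 kcal/mol in electronic energy above the complex of the two partners at ωB97M-V/def2-TZVP//B3LYP-D3(BJ)/def2-SVP in the gas phase. The two ends of the path are separated by a reaction energy of 31.8 kcal/mol in electronic energy between the minima at the two ends of the path at ωB97M-V/def2-TZVP//B3LYP-D3(BJ)/def2-SVP in the gas phase. With a second functional on the same geometry the calculation gives a barrier of 61.8 kcal/mol in electronic energy above the complex of the two partners at M06-2X/def2-TZVP//B3LYP-D3(BJ)/def2-SVP in the gas phase.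

The verdicts can now be taken item by item. On the height of the barrier, the blind forecast of 40.0 kcal/mol for the barrier in electronic energy above the complex of the two partners at ωB97M-V/def2-TZVP//B3LYP-D3(BJ)/def2-SVP in the gas phase came out 22.2 kcal/mol too low. On the place of the saddle point along the path, the blind forecast that the transition state would be late holds: the saddle point is late. On the new bond to O9, the blind forecast of 1.10 Å for H7-O9 at the transition state came out 0.06 Å too long, which counts as a hit. On the old bond to O7, the forecast of 1.32 Å for O7-H7 came out 0.14 Å too short, which counts as a hit.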